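`CC(=O)c1ccc([C:6](=O)[O:5]/[CH:4]=[CH:2]\[C:9](C)=[O:7])cc1`

Two carbonyl groups, at C6 and C9, stand at the ends of the reacting framework in the reactant as drawn: `CC(=O)c1ccc([C:6](=O)[O:5]/[CH:4]=[CH:2]\[C:9](C)=[O:7])cc1>>CC(=O)c1ccc([C:6](=O)[O:7]/[C:9](C)=[CH:2]\[CH:4]=[O:5])cc1`. The step drawn here, read from left to right, is a 1,5-shift of an acyl group between the two oxygens of an enol ester of a 1,3-dicarbonyl compound.

In the reactant, C6 is the carbonyl carbon of an ester. It bears a doubly bonded oxygen that takes part in none of the bond changes, a benzene ring, and the singly bonded O5. The ring carries an acetyl group para to C6, and this group is drawn unchanged on both sides of the arrow. O5 links C6 to C4, a vinylic carbon with one hydrogen. C4 is joined by a double bond to C2, which also has one hydrogen, and that double bond is drawn with O5 and C9 on the same side. C9 is a ketone carbon: it bears a methyl group and the doubly bonded O7. The chain O5, C4, C2, C9, O7 thus has an oxygen at each end, and C6 is attached to one of them. The two ends differ as drawn: O5 stands on a carbon with a hydrogen, O7 on a carbon with a methyl group.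

One bond forms and one breaks: O7-C6 forms and O5-C6 breaks. Four other bonds change their drawn order within the chain. O7-C9 drops to a single bond, and C2-C4 drops to a single bond. C9-C2 rises to a double bond, and C4-O5 rises to a double bond.

What is new in the product is an aldehyde at C4, with O5 doubly bonded to it, and an enol ester oxygen at C9: C9 now bears O7, the methyl group and the double bond to C2, which is drawn with O7 and C4 on the same side.

B3LYP-D3(BJ)/def2-SVP for energies, geometries and harmonic frequencies alike, an ideal gas at 298.15 K and 1 atm; in this class one molecule passes through the saddle point, and barriers count from the reactant at its lowest located minimum. From electronic to Gibbs free energy a barrier adds three changes: zero-point energy, thermal enthalpy, and entropy times minus the temperature. 18.9 kcal/mol in electronic energy, 18.9 kcal/mol in free energy: a correction of 0.0 kcal/mol. 213 reactions counted for the class: a median correction of +0.7 kcal/mol, four in five between -0.2 kcal/mol and +1.6 kcal/mol; here it lies inside that range. For a further reaction of the class: its electronic barrier plus 0.7 kcal/mol, margin 0.9 kcal/mol: enough in at least four of five counted reactions. 18.9 kcal/mol plus 0.7 kcal/mol makes 19.6 kcal/mol; computed: 18.9 kcal/mol; the gap, 0.7 kcal/mol, lies inside the margin.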